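`C=C/[CH:3]=[CH:8]\[CH:2]=[CH:5]/[CH2:1]C1CCC1>>C=C[CH2:3]/[CH:8]=[CH:2]\[CH:5]=[CH:1]\C1CCC1`

`C=C/[CH:3]=[CH:8]\[CH:2]=[CH:5]/[CH2:1]C(OC)OC>>C=C[CH2:3]/[CH:8]=[CH:2]\[CH:5]=[CH:1]\C(OC)OC`

The two reactions shown share their class: either one, taken from left to right as drawn, is a [1,5]-sigmatropic hydrogen shift.

One group is all that separates the two reactions: the cyclobutyl member has a four-carbon ring bonded to C1 through one of its carbons, and the dimethoxymethyl member has there a single carbon bearing two methoxy groups. On the left-hand side of each reaction stands an open-chain triene, with a vinyl group on C3 at one end of the three double bonds and the saturated carbon C1, holding H1, at the other. On the right-hand side stands an isomer of that triene, in which C3 is the saturated carbon that holds the former H1, set between the vinyl group and a diene that ends at C1. The bond H1-C3 forms and H1-C1 breaks. C1-C5 rises to a double bond, and so does C2-C8, while C5-C2 drops to a single bond, and so does C8-C3. The changed group stands on C1 on both sides, so on an atom whose bonds change: a saturated carbon on the left-hand side, a double-bonded one on the right-hand side. The two oxygens of the dimethoxymethyl member stand one atom away from C1.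

Which member has the lower, that is the more negative, reaction energy is said only for differences above 1.0 kcal/mol; a reaction energy is, for both members, the difference between the reactant and the product, each at its lowest located minimum, left-hand side subtracted from right-hand side; reactants and products keep their gas-phase structures, and the solvent model is applied to these in a single-point calculation; the four reaction energies are electronic energies, computed at B3LYP-D3(BJ)/def2-SVP.

In the gas phase the cyclobutyl member shows a reaction energy of 4.9 kcal/mol, the dimethoxymethyl member one of 5.7 kcal/mol: a difference of 0.8 kcal/mol, too close to call.

In a conductor-like polarizable continuum model of acetonitrile, 5.0 kcal/mol is computed as the reaction energy of the cyclobutyl member, 6.1 kcal/mol as that of the dimethoxymethyl member; the difference comes to 1.1 kcal/mol, and the lower value belongs to the cyclobutyl member.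

The dimethoxymethyl member's reaction energy less the cyclobutyl member's equals the energy of an exchange on paper, in which the dimethoxymethyl member's reaction runs forwards and the cyclobutyl member's backwards.

As the medium changes, the cyclobutyl member's reaction energy shifts by +0.1 kcal/mol, the dimethoxymethyl member's by +0.4 kcal/mol: the difference goes from +0.8 kcal/mol to +1.1 kcal/mol, a change of 0.3 kcal/mol.

For this class the count runs over 206 pairs, which draw on 137 reactions: one reaction energy shifts by 0.3 kcal/mol and a pair's difference by 0.3 kcal/mol (median sizes); in eight pairs out of ten the difference changes by 0.8 kcal/mol at most; ranking is possible in the gas phase for 120 pairs: in the conductor-like model of acetonitrile the ranking comes out the same in 91, opposite in none, too close to call in 29; this pair was itself counted for the class.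

Looking ahead to the next pair of this class, take the difference as it stands in the gas phase and use that value in the conductor-like model of acetonitrile: eight pairs out of ten stay within 0.8 kcal/mol; of the 120 ranked pairs the ranking survives in 91; single reaction energies are shifted no more than differences in this class: 0.3 kcal/mol against 0.3 kcal/mol in the median; whether the continuum model is right in itself, these counts do not say.

In this pair the difference changes by 0.3 kcal/mol, within the rule's 0.8 kcal/mol; in the gas phase no lower member can be named, while in the conductor-like model of acetonitrile the cyclobutyl member lies lower.

How often such an estimate holds was counted on some computed cases of the class; for further cases it may hold less often.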